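Look first at what hangs on each reacting carbon. In the ketene `O=[C:9]=[C:4](F)F`, C4 carries two fluorine atoms and C9, its neighbour, carries the oxygen through a double bond. C4 and C9 are doubly bonded to each other, so C9 has two double bonds and no other group. In the alkyne `CCC[C:8]#[C:7]C(F)(F)F`, C7 carries the trifluoromethyl group and C8 carries a straight propyl chain, and these two carbons share the triple bond. Neither alkyne carbon has a hydrogen on it. So the two ends of the alkyne are different, and the drawing has to say which end meets which ketene carbon. It does, with labels on the reacting atoms: `O=[C:9]=[C:4](F)F.CCC[C:8]#[C:7]C(F)(F)F>>CCC[C:8]1=[C:7](C(F)(F)F)[C:9](=O)[C:4]1(F)F`.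

The step drawn here, read from left to right, is a [2+2] cycloaddition of a ketene with an alkyne to a cyclobutenone.

Two bonds form: C4-C8 joins the fluorine-bearing carbon to the propyl-bearing carbon, and C9-C7 joins the carbon with the oxygen to the carbon with the trifluoromethyl group. C4-C9 drops to a single bond. C7-C8 is drawn triple on the left and double on the right. The product `CCC[C:8]1=[C:7](C(F)(F)F)[C:9](=O)[C:4]1(F)F` has a four-membered ring. In that ring C9 keeps its oxygen and stands between C4 and C7, and C8 stands between C4 and C7 on the other side.

Now to the calculation: energies are given in electronic energy at B3LYP-D3(BJ)/def2-SVP in the gas phase and a barrier is counted from the complex of the two partners, unless something else is named. The bond orders are of Wiberg's kind, in the IAO basis. What the drawing leaves open is the height of the climb, the place of the transition state on the way, and the timing of the two new bonds.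

How high is the climb to the transition state? The calculation gives a barrier of 8.4 kcal/mol in electronic energy above the complex of the two partners at B3LYP-D3(BJ)/def2-SVP in the gas phase. Right beside it stands a barrier of 11.6 kcal/mol in electronic energy above the complex of the two partners at ωB97M-V/def2-TZVP//B3LYP-D3(BJ)/def2-SVP in the gas phase.

Where on the path does the transition state lie? The transition state lies at 13% of the stretch of the path in which the bonds change. How far have the bond changes come there? Judged by how far the bond changes have come at the transition state, 19% on average (under 40% early, over 60% late), the transition state is early; the per cent of the stretch says where it lies on the way, which is another measure.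

Do C9-C7 and C4-C8 change together or one after the other? Along the path C4-C8 lags behind C9-C7.

The carbons to follow now are C9 and C7, then C4 and C8. 25% into the stretch of the path in which the bonds change, the electronic energy at B3LYP-D3(BJ)/def2-SVP in the gas phase stands at 4.2 kcal/mol above the complex of the two partners; C4-C8 is 2.76 Å long (bond order 0.21), C9-C7 is 1.62 Å long (0.70).

C4-C8 is the bond to keep an eye on next. 74% into that stretch the energy stands at -10.2 kcal/mol; C4-C8 is 2.10 Å long (bond order 0.58), C9-C7 is 1.51 Å long (0.89).

From the point at 74% of that stretch the energy has 59.2 kcal/mol yet to fall to the minimum at the product end of the path. The step as drawn carries a -69.4 kcal/mol reaction energy in electronic energy between the minima at the two ends of the path at B3LYP-D3(BJ)/def2-SVP in the gas phase.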